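In `CN(C)C(=O)[CH2:9][C:6](=O)[CH:2]=[N+:3]=[N-:7]>>CN(C)C(=O)[CH2:9][CH:2]=[C:6]=O.[N:3]#[N:7]`, C9-C2 forms. C9-C6 breaks. C2-N3 breaks. The step drawn here, read from left to right, is a Wolff rearrangement.

What is the reactant? It is an open chain, `CN(C)C(=O)[CH2:9][C:6](=O)[CH:2]=[N+:3]=[N-:7]`, with a dimethylamide group at one end and a diazo group at the other. The carbonyl carbon of the amide is bonded to the methylene carbon C9. C9 is bonded to C6, a ketone carbon with a double bond to its oxygen. C6 is bonded to C2, which bears one hydrogen and a double bond to N3. N3 carries the formal positive charge and is doubly bonded to the terminal N7, which carries the formal negative charge.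

What sits at the reacting atoms? C9 bears two hydrogens and the amide carbonyl carbon, and it keeps all three through the step. C2 keeps its hydrogen, and C6 keeps its oxygen. The step therefore involves the chain of C9, C6 and C2, with the two nitrogens at its end.

Which connections change? C9 exchanges one carbon partner for another: C9-C6 breaks and C9-C2 forms, so the methylene carbon ends up on C2. C2-N3 breaks as well, and the two nitrogens leave the chain as a separate molecule.

What comes out? The products are two molecules. In the ketene `CN(C)C(=O)[CH2:9][CH:2]=[C:6]=O`, C6-C2 is a new double bond, and C6 now bears only C2 and its oxygen. In `[N:3]#[N:7]`, N3 and N7 share a triple bond and carry no formal charge.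

Both barriers are electronic energies in the gas phase, counted from the reactant at its lowest located minimum, on geometries from B3LYP-D3(BJ)/def2-SVP.

This step's barrier reads 44.8 kcal/mol at B3LYP-D3(BJ)/def2-SVP and 39.1 kcal/mol at B3LYP-D3(BJ)/def2-TZVP, a move by -5.7 kcal/mol. In its class, 97 steps computed alike, the same change comes to -5.7 kcal/mol in the median and to between -6.3 kcal/mol and -4.9 kcal/mol in eight of ten: this step lies inside that span. Add the class's median to a barrier at B3LYP-D3(BJ)/def2-SVP: in eight of ten or more of these steps the sum lay within 0.8 kcal/mol of the barrier at B3LYP-D3(BJ)/def2-TZVP; on a next step of the class allow for as much. Held against this step: the sum, 39.1 kcal/mol, lies 0.0 kcal/mol from the barrier at B3LYP-D3(BJ)/def2-TZVP, 39.1 kcal/mol: inside the allowance.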